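The bonds to be made and broken are named by the atom labels of `CC(C)(C=O)[c:9]1[n:5][s:2][c:4](=O)[o:8]1>>CC(C)(C=O)[C:9]#[N+:5][S-:2].O=[C:4]=[O:8]`. As drawn, from left to right, this step is a loss of carbon dioxide from a 1,3,4-oxathiazol-2-one to a nitrile sulfide. Two bonds break, C9-O8 and S2-C4. No bond forms between atoms that stand apart on the reactant side. The reactant `CC(C)(C=O)[c:9]1[n:5][s:2][c:4](=O)[o:8]1` is a neutral five-membered heterocycle. Its ring atoms run C9, N5, S2, C4 and O8, with O8 closing back onto C9. C4 stands between S2 and O8 and bears an exocyclic oxygen as a carbonyl group. Outside the ring, C9 carries a carbon that bears two methyl groups and a formyl group. The product side consists of two separate molecules. One of them, `CC(C)([C:9]#[N+:5][S-:2])C=O`, is an open chain ending in S2: N5 carries a formal positive charge, while S2 carries a formal negative charge and has N5 as its sole bonding partner. The other, `O=[C:4]=[O:8]`, is carbon dioxide, built from C4, O8 and the exocyclic oxygen of the ring. C9-N5 is drawn as a triple bond on the product side, and C4-O8 rises to a double bond. Both levels are run on one set of geometries, from B3LYP-D3(BJ)/def2-SVP; reaction energies are differences between the separate, relaxed molecules of the two sides; all energies are electronic energies in the gas phase. The reaction energy of this step is 18.3 kcal/mol at M06-2X/def2-TZVP, 22.9 kcal/mol at ωB97M-V/def2-TZVP: the reaction energy shifts by +4.6 kcal/mol. Over 261 counted steps of this class, the median shift is +4.7 kcal/mol and eight of ten fall between +4.4 kcal/mol and +5.0 kcal/mol; this step is among those counted and lies inside that span. With a further step of this class in hand, the class's rule gives that step's reaction energy at ωB97M-V/def2-TZVP as the one at M06-2X/def2-TZVP plus 4.7 kcal/mol, usually to within 0.3 kcal/mol (how far that span reaches from its median); it is the shift's spread that the margin measures: how near either level comes to the true value is another matter. For this step the rule yields 18.3 kcal/mol plus 4.7 kcal/mol, that is 23.0 kcal/mol, against 22.9 kcal/mol at ωB97M-V/def2-TZVP; the difference, 0.1 kcal/mol, is inside the margin.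

How often such an estimate holds was counted on some computed cases of the class; for further cases it may hold less often.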